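A: We begin at the reactant end of the path, with every bond as drawn in `CC(C)=C(C)N=C(N)N`. The whole step is `C[C:6]([N:2]=[C:4](N)N)=[C:7](C)C>>C[C:6]1=[N:2][C:4](N)(N)[C:7]1(C)C`.

B: Walk me along the chain in the reactant.

A: C7 carries two methyl groups and is double-bonded to C6. C6 carries one methyl group and is singly bonded to N2. N2 is double-bonded to C4, and C4 carries two amino groups. So C7, C6, N2 and C4 form an open chain with a double bond at each end of it.

B: And on the right-hand side of the arrow?

A: C4 and C7, the two ends of the chain, are joined. C4-C7 forms. C6-C7 drops to a single bond, C4-N2 drops to a single bond, and C6-N2 rises to a double bond. That is one new bond and three changes of order. The chain has closed into a ring of four atoms. C7 keeps its two methyl groups, C4 its two amino groups and C6 its methyl group.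

B: Then three things are open. How high is the way from the one structure to the other? Where on the path does the transition state lie? And how does the product end stand against the reactant end?

A: Two conventions for what comes. The level is B3LYP-D3(BJ)/def2-SVP in the gas phase and the energies are given in electronic energy, unless something else is named; a barrier is counted from the minimum at the reactant end of the path. By bond order is meant the Wiberg bond order in the IAO basis, by charge the IAO charge.

B: Take C4-C7, the one new bond, as the thing to watch. Where do its two atoms stand at the opening of the stretch in which the bonds change?

A: C4 and C7 are the atoms to look at: 1% into the stretch of the path in which the bonds change, the electronic energy at B3LYP-D3(BJ)/def2-SVP in the gas phase stands at 34.4 kcal/mol above the minimum at the reactant end of the path; C4-C7 is 2.58 Å long (bond order 0.07).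

B: Now the top of the climb. Where does the transition state lie?

A: The transition state comes at 45% of the stretch of the path in which the bonds change. The pair C4 and C7 is the thing to read there: 45% into the stretch of the path in which the bonds change, the electronic energy at B3LYP-D3(BJ)/def2-SVP in the gas phase stands at 48.2 kcal/mol above the minimum at the reactant end of the path; C4-C7 is 2.19 Å long (bond order 0.40).

B: How does that position read if one goes by the bonds?

A: Judged by how far the bond changes have come, the transition state is central.

B: And the height, counted as a barrier?

A: The climb comes out as a barrier of 48.2 kcal/mol in electronic energy above the minimum at the reactant end of the path at B3LYP-D3(BJ)/def2-SVP in the gas phase. Beside it stands a barrier of 48.1 kcal/mol in electronic energy above the minimum at the reactant end of the path at ωB97M-V/def2-TZVP//B3LYP-D3(BJ)/def2-SVP in the gas phase.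

B: Beyond the top, then. The ring of C4, N2, C6 and C7 is what to look at. What is C4-C7 at the close of the stretch in which the bonds change?

A: Look once more at the pair C4 and C7: 99% into the stretch of the path in which the bonds change, the electronic energy at B3LYP-D3(BJ)/def2-SVP in the gas phase stands at 30.1 kcal/mol above the minimum at the reactant end of the path; C4-C7 is 1.69 Å long (bond order 0.84). At 99% of that stretch the path is not yet at its end: the energy there lies 9.1 kcal/mol above the minimum at the product end of the path. The calculation has a reaction energy in electronic energy between the minima at the two ends of the path at B3LYP-D3(BJ)/def2-SVP in the gas phase that comes to 21.0 kcal/mol.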